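The forecaster could see the drawn structures, the list of bonds that change, and the method and medium of the calculation. It could see no energy, no distance and no bond order. The reactants are the aziridine `C[CH:1]1N[C:6]1(C=O)[CH3:3]` and formaldehyde, `[O:2]=[CH2:8]`. The product is a single open-chain molecule, `C[CH:1](N[C:6](C=O)=[CH2:3])[CH2:8][OH:2]`.

The drawings alone already say what has to happen. In the reactant, C1 and C6 are the two carbons of a three-membered ring whose remaining member is the nitrogen. C6 also carries an aldehyde group and the methyl group of C3, and H3 is one of the hydrogens on C3. C1 carries a methyl group of its own. In the product the ring is gone. C1-C6 breaks, and C1-C8 forms to the formaldehyde carbon. C3-H3 breaks, and O2-H3 forms, which leaves an alcohol. C6-C3 rises to a double bond and C8-O2 drops to a single bond. The six reacting atoms C1, C6, C3, H3, O2 and C8 form a ring at the transition state.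

From these drawings the forecaster reasoned toward a barrier. It expected the opening of the small ring to give back energy as C1-C6 stretched. It thought that the aldehyde group on C6 would steady the charge building up there, and that the nitrogen would support both C1 and the new double bond. The forecaster argued that a carbon-carbon and a carbon-hydrogen single bond would still have to be given up in one event. It judged formaldehyde to be a poor partner for this, and it thought the methyl hydrogen was not activated. To the forecaster, these helps should bring the barrier down but could leave it high all the same. For the geometry, the forecaster expected C1-C6 to be clearly stretched at the saddle point. It pictured H3 between C3 and O2. The forecaster reasoned that an energy-releasing step with much bond reorganisation should have a central transition state.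

Now the calculation, geometry before energy. The saddle point shows 2.07 Å for C1-C8 and 1.40 Å for O2-H3 and 2.05 Å for C1-C6 and 1.24 Å for C3-H3 at the transition state. For what follows, charges are IAO charges and bond orders are Wiberg bond orders in the IAO basis, at B3LYP-D3(BJ)/def2-SVP on the data set's geometries. For the ring bond the calculation gives a C1-C6 bond order of 0.32 at the transition state, and for the new carbon-carbon bond a C1-C8 bond order of 0.50. On the hydrogen transfer, the calculation gives a C3-H3 bond order of 0.59 and an O2-H3 bond order of 0.29. On how far each of the carbon-carbon bonds has come: C1-C6 has made 64% of its change in bond order, and C1-C8 has made 52% of its change in bond order. For the two bonds to H3: C3-H3 has made 40% of its change in bond order, and O2-H3 has made 35% of its change in bond order. The calculation finds that at the transition state, C3-H3 is less advanced than C1-C6. Over the whole set, on average the four forming and breaking bonds stand at 47% of their change in bond order at the transition state.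

The next question is how high the saddle point stands. For the energies, the level is B3LYP-D3/TZVP in the gas phase and the energies are given in electronic energy, unless something else is named; a barrier is counted from the separate reactants, each as the data set optimised it on its own. The energies are the RGD1 data set's own, at B3LYP-D3/TZVP; the set assigned the saddle point to this reaction with a trained classifier and reports no path followed from it at a DFT level; bond orders and charges are ours, at B3LYP-D3(BJ)/def2-SVP on the data set's geometries. The calculation gives a 47.9 kcal/mol barrier in electronic energy at B3LYP-D3/TZVP in the gas phase (above the separate reactants, each as the data set optimised it on its own). For the two sides of the reaction it gives a reaction energy of -31.6 kcal/mol in electronic energy at B3LYP-D3/TZVP in the gas phase (between the molecules of the two sides, each as the data set optimised it on its own). For the way back it gives a reverse barrier of 79.5 kcal/mol in electronic energy at B3LYP-D3/TZVP in the gas phase (above the product as the data set optimised it on its own).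

That leaves the four guesses, one by one. On the ring bond: the blind forecast of 2.15 Å for C1-C6 at the transition state came out 0.10 Å too long, which counts as a hit. On the bond from oxygen to the hydrogen: the forecast of 1.30 Å for O2-H3 came out 0.10 Å too short, which counts as a hit. On the position of the saddle point: the blind forecast that the transition state would be central holds: the transition state is central. On the height of the climb: the blind forecast of 40.0 kcal/mol for the barrier in electronic energy at B3LYP-D3/TZVP in the gas phase (above the separate reactants, each as the data set optimised it on its own) came out 7.9 kcal/mol too low. A second calculation, at the more reliable ωB97M-V/def2-TZVP//B3LYP-D3(BJ)/def2-SVP and with each molecule at its lowest located minimum, gives this step a forward barrier of 57.2 kcal/mol.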